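Let us begin with what the forecaster could see: the structures and the list of bonds that change. It could see no energy and no length from the calculation. On the board we write `FC(F)(c1cccc2c(c(c([C@H]([NH2+:1][C@](Oc3ccccc3)(C)[O-:2])C)nc21)C(Nc1nccs1)=O)O)F.c1[nH:5][c:4](ccc1)=[O:9]>>c12c(cccc1C(F)(F)F)c(O)c(C(=O)Nc1sccn1)c([C@H]([NH:1][C@@](Oc1ccccc1)([OH:2])C)C)n2.c1ccc[c:4]([n:5]1)[OH:9]`.

What happens here is a proton relay by way of 2-pyridone that turns a zwitterionic tetrahedral adduct into the neutral form.

Let us read the drawing together. The reactant carries a formal positive charge on N1 and a formal negative charge on O2. The carbon bonded to N1 and O2 also bears a methyl group and a phenoxy group. In the pyridone, H5 sits on the ring nitrogen N5, and O9 sits on C4, the ring carbon next to N5. In the products, the former H5 sits on O2 and the former H1 sits on O9, and N1 carries no charge. Two bonds form, O2-H5 and H1-O9, and two break, N1-H1 and N5-H5.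

The forecaster reasoned that the separated charges on N1 and O2 were poorly supported. The forecaster assumed that the reactant held a preorganised cycle of contacts between the two molecules, so little motion of the heavy atoms should be needed. The forecaster concluded that the barrier should mostly reflect the shortening of those contacts, with hardly any real cost for breaking bonds. For H5, the forecaster judged that the negative O2 should pull hard enough to stretch N5-H5 clearly beyond a normal bond. The forecaster pictured H5 close to the centre between N5 and O2, with O2-H5 slightly longer than N5-H5.

Now we turn to the calculation.

A neural network potential named OrbMol v2 provided the energies and geometries.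

Barriers count from the minimum on the reactant side, in gas-phase electronic energy, unless noted; at the start of the path the molecules form a single complex.

How high is the climb? The calculation puts it at a 6.0 kcal/mol barrier. The blind guess of 2.5 kcal/mol for the barrier lies 3.5 kcal/mol under the calculated value. One starting conformer lies behind the barrier.

For the step as drawn, we note a reaction energy of -1.7 kcal/mol from one end of the path to the other, with the products still together as one complex.

Next we look at the atoms in motion, and we need one convention for that: bond orders are Wiberg values, computed with GFN2-xTB. Around H1, we read N1-H1 with a bond order of 0.52 in the transition structure and H1-O9 with a bond order of 0.35. Around H5, the board gets N5-H5 with a bond order of 0.42 and O2-H5 with a bond order of 0.46. On the pyridone ring we also write down O9-C4 with a bond order of 1.32.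

Now for the distances. At N1 we have an N1-H1 separation of 1.05 Å at the reactant end of the path and an N1-H1 distance of 1.21 Å at the saddle point. At O9 the optimised structures give an H1-O9 separation of 1.29 Å at the saddle and an H1-O9 distance of 1.00 Å at the product end.

That leaves H5. At N5 we find N5-H5 measuring 1.04 Å at the reactant end of the path and an N5-H5 distance of 1.29 Å at the transition state. The forecast of 1.22 Å for N5-H5 is 0.07 Å shorter than the calculated value. N1-H1 in the transition structure, 1.21 Å, is shorter than N5-H5, 1.29 Å.

Last on the board comes O2, with an O2-H5 separation of 1.00 Å at the path's product end and an O2-H5 distance of 1.19 Å at the transition state. The forecast of 1.29 Å for O2-H5 is 0.10 Å longer than the calculated value. The potential was trained to match ωB97M-V in def2-TZVPD. To match DFT on like steps, the energy of the saddle point was lowered by three tenths of a kcal/mol.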